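In `C[C:7](=O)[NH:6]C[C:1](C)=[CH2:8]>>C[C:7](=O)[CH2:8][C:1]1(C)C[NH:6]1`, an acetyl group sits on the nitrogen N6, and a methyl group sits on the alkene carbon C1. A carbon-carbon bond forms, a carbon-nitrogen bond forms, a carbon-nitrogen bond breaks and a carbon-carbon double bond becomes a single bond: this step and the other members of its class, steps that start from one molecule, taken from two public data sets and computed anew, share this pattern of bonds. The class takes in which changing bonds share an atom and leaves out all else in a structure; in size the members go up to 10 non-hydrogen atoms. The reactant is a secondary amide with an alkene in its side chain. N6 also carries one hydrogen and a methylene group, and that methylene group links N6 to C1. C1 is the inner carbon of the double bond, and C8 is its terminal methylene end, carrying two hydrogens. Within the acetyl group, C7 is the carbonyl carbon, carrying the oxygen and a methyl group of its own. N6-C7 breaks, C7-C8 forms and N6-C1 forms, while C1-C8 drops to a single bond. The product is a ketone with a new ring of three atoms, closed by N6, C1 and the linking methylene group. N6 now bears no acyl group and is a ring amine nitrogen. C1 is now a quaternary ring carbon that bears its methyl group and C8. C8 is a methylene group between C1 and the carbonyl carbon C7, the new ketone carbon. Gas phase, electronic energies, barriers from the minimum at the reactant end of the path; the geometries come from B3LYP-D3(BJ)/def2-SVP. The barrier of this step: 72.4 kcal/mol at B3LYP-D3(BJ)/def2-SVP; 71.1 kcal/mol at ωB97M-V/def2-TZVP; the move, -1.3 kcal/mol. Eight of ten of the 182 steps of its class computed alike show a move between -3.8 kcal/mol and +2.4 kcal/mol, with a median of -1.7 kcal/mol: this step lies inside that span. A median move of -1.7 kcal/mol is less than the scatter around it: the allowance counts for more than the median; for a next step computed alike expect the barrier at ωB97M-V/def2-TZVP within 4.1 kcal/mol of its barrier at B3LYP-D3(BJ)/def2-SVP plus the class's median: of the steps counted, eight of ten or more bear that out. If nothing is added, this step's barrier at B3LYP-D3(BJ)/def2-SVP is 1.3 kcal/mol off the one at ωB97M-V/def2-TZVP; once the median is added the distance is 0.4 kcal/mol (the sum: 70.7 kcal/mol): within the allowance. This step is one of the 182 steps counted.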